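Student: How high is the barrier of this ring-forming step, and how far does the number differ from level to level?

Tutor: Let us begin with the drawing, because the structures tell us which atoms to watch: `C/[N+:8]([O-:7])=[CH:9]/c1cccc(Cl)c1.C[C:2]1=[CH:3]C1>>C[N:8]1[O:7][C@H:3]2C[C@@:2]2(C)[C@@H:9]1c1cccc(Cl)c1`. On the left, N8 carries a methyl group and O7, while C9 carries one hydrogen and a phenyl ring with a chlorine at its meta position. In the partner, C2 carries a methyl group and C3 carries one hydrogen, and a methylene carbon joins the two in a three-membered ring. Two bonds form, C9-C2 and O7-C3. C9-N8 drops to a single bond, and C2-C3 drops to a single bond. The product therefore holds a five-membered ring of N8, O7, C3, C2 and C9, and that ring shares C2-C3 with the three-membered ring.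

The step drawn here, read from left to right, is a 1,3-dipolar cycloaddition of a nitrone to an alkene. The ring that holds the reacting double bond sits under the dipole's middle atom, and the group on that ring's reacting carbon points away from that atom.

The saddle point and the minima on both sides were optimised at B3LYP-D3(BJ)/def2-SVP, in the gas phase. Every other level here is a single point on those same structures. So there are two open questions. How high is the barrier at each level? And what reaction energy does each level give?

One convention comes before any number: what follows is electronic energy at B3LYP-D3(BJ)/def2-SVP in the gas phase, with each barrier counted from the separated molecules, wherever nothing else is named. The reference for the barriers is a 6.7 kcal/mol barrier at B3LYP-D3(BJ)/def2-SVP in the gas phase, in electronic energy, above the separated molecules. Next in line comes a 17.7 kcal/mol barrier at B3LYP/6-31G(d)//B3LYP-D3(BJ)/def2-SVP in the gas phase, in electronic energy, above the separated molecules. With a different basis set, the calculation has a 17.5 kcal/mol barrier at B3LYP/def2-SVP//B3LYP-D3(BJ)/def2-SVP in the gas phase, in electronic energy, above the separated molecules. A further functional brings a 12.7 kcal/mol barrier at M06-2X/def2-TZVP//B3LYP-D3(BJ)/def2-SVP in the gas phase, in electronic energy, above the separated molecules. The last level in our list gives an 11.9 kcal/mol barrier at ωB97X-D/6-311+G(d,p)//B3LYP-D3(BJ)/def2-SVP in the gas phase, in electronic energy, above the separated molecules.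

Now take the other end of the step, in the same order of levels. The reference here is a -46.5 kcal/mol reaction energy at B3LYP-D3(BJ)/def2-SVP in the gas phase, in electronic energy, between the separate, relaxed molecules of the two sides. Next stands a -37.7 kcal/mol reaction energy at B3LYP/6-31G(d)//B3LYP-D3(BJ)/def2-SVP in the gas phase, in electronic energy, between the separate, relaxed molecules of the two sides. After it comes a -36.5 kcal/mol reaction energy at B3LYP/def2-SVP//B3LYP-D3(BJ)/def2-SVP in the gas phase, in electronic energy, between the separate, relaxed molecules of the two sides. The third single point yields a -48.5 kcal/mol reaction energy at M06-2X/def2-TZVP//B3LYP-D3(BJ)/def2-SVP in the gas phase, in electronic energy, between the separate, relaxed molecules of the two sides. The list closes with a -50.0 kcal/mol reaction energy at ωB97X-D/6-311+G(d,p)//B3LYP-D3(BJ)/def2-SVP in the gas phase, in electronic energy, between the separate, relaxed molecules of the two sides.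

Let us return to the barrier and set the levels against the one that supplied the geometry. Beginning with the first name on our list, with B3LYP-D3(BJ)/def2-SVP as the reference, B3LYP/6-31G(d)//B3LYP-D3(BJ)/def2-SVP gives a barrier, counted from the separated molecules, that is 11.0 kcal/mol higher, in electronic energy in the gas phase. Moving on to the next functional, with B3LYP-D3(BJ)/def2-SVP as the reference, M06-2X/def2-TZVP//B3LYP-D3(BJ)/def2-SVP gives a barrier, counted from the separated molecules, that is 6.0 kcal/mol higher, in electronic energy in the gas phase. Lastly, with B3LYP-D3(BJ)/def2-SVP as the reference, ωB97X-D/6-311+G(d,p)//B3LYP-D3(BJ)/def2-SVP gives a barrier, counted from the separated molecules, that is 5.2 kcal/mol higher, in electronic energy in the gas phase.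

One question remains, about the reference itself: what does its dispersion term do? At B3LYP-D3(BJ)/def2-SVP, in electronic energy, the D3(BJ) dispersion term lowers the barrier, counted from the separated molecules, by 10.8 kcal/mol.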